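`C=[C:5](/[N:6]=[NH+:8]\[CH2-:4])[CH2:2]O`

Look at the bonds you have to make and break. C2-C4 forms, and C2-C5 breaks. That is the whole of the traffic in single bonds, so follow it through the structures.

The reactant is `C=[C:5](/[N:6]=[NH+:8]\[CH2-:4])[CH2:2]O`. C5 carries a terminal methylene group, the nitrogen N6 and the hydroxymethyl carbon C2. N6 is doubly bonded to N8, which bears a hydrogen and a formal positive charge, and N8 holds the methylene carbon C4 with its formal negative charge. Where does C2 go? It leaves C5 and ends up on C4, taking its hydroxyl group along. The product is `C=[C:5]=[N:6][NH:8][CH2:4][CH2:2]O`. Read it from the left: C5 now has only two neighbours, the terminal methylene carbon and N6, and is drawn with a double bond to each. N6-C5 rises to a double bond, and N6-N8 drops to a single bond. The formal charges on N8 and C4 are gone, and C4 stands between N8 and C2 in a saturated chain that ends in the hydroxyl group.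

The saddle point and the minima on both sides of it were optimised at B3LYP-D3(BJ)/def2-SVP, and the other levels are single points on those geometries. Before any energy, fix the convention: what follows is electronic energy at B3LYP-D3(BJ)/def2-SVP in the gas phase wherever nothing else is named, with each barrier counted from the minimum at the reactant end of the path.

Now the questions you need to ask. What does the dispersion term do to this barrier? What does the change to the other functional and basis set do to it? And how high is the barrier at each of the three levels?

Take the dispersion term to begin with: at B3LYP-D3(BJ)/def2-SVP, in electronic energy, the D3(BJ) dispersion term lowers the barrier, counted from the minimum at the reactant end of the path, by 1.1 kcal/mol. Then the step to the remaining level: in electronic energy in the gas phase, the change from B3LYP-D3(BJ)/def2-SVP to M06-2X/def2-TZVP//B3LYP-D3(BJ)/def2-SVP moves the barrier, counted from the minimum at the reactant end of the path, by 0.8 kcal/mol, which counts as about the same.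

With the shifts in hand, you can take in the barriers themselves: on the geometries optimised at B3LYP-D3(BJ)/def2-SVP, the saddle point's and those of the minima on both sides, the barrier in electronic energy above the minimum at the reactant end of the path in the gas phase comes to 46.9 kcal/mol at B3LYP-D3(BJ)/def2-SVP, 48.0 kcal/mol at B3LYP/def2-SVP and 47.7 kcal/mol at M06-2X/def2-TZVP.

What about the energy between the two ends of the path? For the geometry's own level the calculation finds a -10.7 kcal/mol reaction energy in electronic energy between the minima at the two ends of the path at B3LYP-D3(BJ)/def2-SVP in the gas phase. With the dispersion term left out it comes to a -11.5 kcal/mol reaction energy in electronic energy between the minima at the two ends of the path at B3LYP/def2-SVP//B3LYP-D3(BJ)/def2-SVP in the gas phase. The last single points yield a -13.5 kcal/mol reaction energy in electronic energy between the minima at the two ends of the path at M06-2X/def2-TZVP//B3LYP-D3(BJ)/def2-SVP in the gas phase.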